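On seeing `[H]/N=[CH:2]\[C:5](N)=[CH:8]/N>>N=[C:2]=[C:5](N)[CH2:8]N`, the forecaster thought of a hydrogen shift.

What do the two sides show? On the left, C2 bears H2 and a double bond to a nitrogen, and it is joined to C5. C5 bears an amino group and a double bond to C8, while C8 bears a second amino group and one hydrogen. On the right, C2 has double bonds to that nitrogen and to C5, and C8 carries its amino group, its old hydrogen and the former H2. C8-H2 forms and C2-H2 breaks. C5-C2 rises to a double bond, and C5-C8 drops to a single bond. C2 and C8 are both bonded to C5 and not to each other, so H2 has to cross from one end of a three-carbon chain to the other.

How hard should that crossing be? The forecaster pictured a ring of four atoms in which H2 bridges C2 and C8 at once. The forecaster reasoned that this shift would gain nothing from the kind of cyclic orbital array that eases longer shifts, so the barrier should be intrinsically severe. The forecaster argued that the amino groups on C5 and C8 would push electron density into the chain and help C8 accept the hydrogen. The forecaster reasoned that the nitrogen on C2 would make the departing hydrogen somewhat acidic. Those two effects should take a little off the barrier.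

Where should H2 stand at the top? The forecaster judged that the product would lie uphill of the reactant, since it gives up a conjugated array for a cumulated unit and a saturated carbon. The forecaster reasoned that this uphill character would leave the breaking bond a little longer than the forming one. The forecaster concluded that H2 would stand roughly midway between the carbons and that the transition state would be central.

How high is the climb? What follows is electronic energy at ωB97M-V/def2-TZVP on geometries from B3LYP-D3(BJ)/def2-SVP in the gas phase wherever nothing else is named, with each barrier counted from the minimum at the reactant end of the path. On the geometries optimised at B3LYP-D3(BJ)/def2-SVP, the saddle point's and those of the minima on both sides, the barrier in electronic energy above the minimum at the reactant end of the path in the gas phase comes to 74.6 kcal/mol at B3LYP-D3(BJ)/def2-SVP, 78.8 kcal/mol at M06-2X/def2-TZVP and 78.1 kcal/mol at ωB97M-V/def2-TZVP. The blind forecast of 68.0 kcal/mol for the barrier in electronic energy above the minimum at the reactant end of the path at ωB97M-V/def2-TZVP//B3LYP-D3(BJ)/def2-SVP in the gas phase came out 10.1 kcal/mol too low.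

Where does the product lie relative to the reactant? Next comes a reaction energy in electronic energy between the minima at the two ends of the path at ωB97M-V/def2-TZVP//B3LYP-D3(BJ)/def2-SVP in the gas phase that comes to 14.6 kcal/mol.

Now the hydrogen itself, and the two bonds that hold it on its way across. The departing hydrogen starts with C2-H2 measuring 1.11 Å at the reactant end of the path. The optimised transition state has C2-H2 measuring 1.40 Å at the transition state. The forecast of 1.45 Å for C2-H2 came out 0.05 Å too long, which counts as a hit.

The other side of H2 is the new bond. In the calculation the saddle point has C8-H2 measuring 1.53 Å. The forecast of 1.40 Å for C8-H2 came out 0.13 Å too short. The path finishes with C8-H2 measuring 1.11 Å at the product end of the path. Set side by side, C8-H2 at the transition state, 1.53 Å, is longer than C2-H2, 1.40 Å. The forecaster's guess that the breaking bond would be a little longer than the forming one does not hold.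

Lengths alone leave the electrons out of the account, so the next question concerns the bonding. Here by bond order is meant the Wiberg bond order in the IAO basis, by charge the IAO charge, at B3LYP-D3(BJ)/def2-SVP. The two bonds to H2 show a C8-H2 bond order of 0.41 at the transition state and a C2-H2 bond order of 0.47. The carbon frame, meanwhile, shows a C5-C2 bond order of 1.47 and a C5-C8 bond order of 1.13.

How far along the way does this put the hydrogen transfer? C8-H2 has made 43% of its change in bond order, and C2-H2 has made 50% of its change in bond order. On average the two forming and breaking bonds stand at 46% of their change in bond order.

What remains is the look of the path and of its saddle point. The path runs in one stage, and along the path C2-H2 and C8-H2 change together. The blind forecast that the transition state would be central holds: this is a central transition state.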